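Two neighbouring carbons carry the reacting groups: a methoxy group sits on one, a hydroperoxy group on the other, and the methoxy-bearing carbon also holds a methyl group. The step is drawn as `C[O:1][C@@H:2](C)[CH2:6][O:9]O>>C[O:1][CH2:6][C@@H:2](C)[O:9]O`. In this step, as in every member of its class, two carbon-oxygen bonds form and two carbon-oxygen bonds break; the members are steps that start from one molecule, all from two public data sets and recomputed here. Membership goes by the changing bonds and by which of them share an atom, not by what else the molecule bears; the largest member has 9 non-hydrogen atoms. The reactant is an open-chain hydroperoxide with an ether oxygen on the neighbouring carbon. C2 is a methine carbon: it carries one hydrogen, a methyl group and O1, and it is bonded to C6. O1 is the oxygen of the methoxy group, and its other partner is a methyl carbon. C6 is a methylene carbon with two hydrogens, and its oxygen O9 is the inner oxygen of the hydroperoxy group, whose outer oxygen carries a hydrogen. The drawing asks for two cleavages: C2-O1 breaks and C6-O9 breaks. The new bonds of the product `C[O:1][CH2:6][C@@H:2](C)[O:9]O`, an isomer of the reactant, are C2-O9 and C6-O1: C2 now bears the hydroperoxy group through O9, and C6 bears the methoxy group through O1. At the saddle point C2, C6, O1 and O9 form a ring of four atoms. The two barriers are taken from the minimum at the reactant end of the path; one level serves throughout, B3LYP-D3(BJ)/def2-SVP in the gas phase, for geometries and harmonic frequencies too; in this class one molecule passes through the saddle point. The energy that vibrations keep at absolute zero, the zero-point energy, differs between starting point and saddle point: that difference is added to the electronic barrier. This step's barrier goes from 80.2 kcal/mol in electronic energy to 77.0 kcal/mol with zero-point energy: by -3.2 kcal/mol. Among 127 steps of this class the correction runs from -4.2 kcal/mol to -2.8 kcal/mol in four cases of five, with -3.4 kcal/mol as its median; the step told here lies inside that range. With only the electronic barrier of a further step in hand: take off 3.4 kcal/mol, keep 0.8 kcal/mol as margin; at least four of five counted steps lay inside. Here: 80.2 kcal/mol less 3.4 kcal/mol leaves 76.8 kcal/mol, against 77.0 kcal/mol computed: 0.2 kcal/mol apart, inside the margin.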